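Let us begin with what the forecaster had on the board: the two structures, the bonds that change, the level, the medium and the question. It had no computed number of any kind. Here is the step: `CC(C)(C)[N+:5](=[CH2:4])[O-:2].c1coc([C:1]#[CH:8])n1>>CC(C)(C)[N:5]1[CH2:4][C:1](c2ncco2)=[CH:8][O:2]1`. As drawn, from left to right, this step is a 1,3-dipolar cycloaddition of a nitrone to an alkyne. Partner A is `[CH2:4]=[N+:5]([O-:2])C(C)(C)C`, which bears O2, C4 and N5, and partner B is `[CH:8]#[C:1]c1ncco1`, which bears C1 and C8.

Let us read the drawing slowly. In partner A, N5 carries a tert-butyl group, a double bond to the methylene carbon C4 and the oxygen O2. N5 bears the positive formal charge and O2 the negative one. In partner B, a triple bond joins the terminal carbon C8 to C1, and C1 is attached to the oxazole ring at the ring carbon between its oxygen and its nitrogen. Two bonds must form, C4-C1 and O2-C8. C4-N5 drops to a single bond, and C1-C8, drawn triple on the left, is drawn double on the right. The product is a five-membered ring of N5, C4, C1, C8 and O2, with the oxazole ring on C1 and the tert-butyl group on N5.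

Now let us follow the forecaster. The forecaster reasoned that the barrier would come from the lost freedom of two molecules brought together and from the distortion of both partners. It thought that the linear alkyne would have to bend and that the nitrone termini would have to pyramidalise. The forecaster judged that the alkyne would be a stiff partner. From there it arrived at a figure for the barrier in free energy. The forecaster argued that the oxazole ring would be mildly electron-withdrawing. It reasoned that C8 would then be the more electrophilic site, which would suit attack by the nitrone oxygen there. It expected O2-C8 to be the shorter of the two forming bonds at the transition state. It pictured a central transition state.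

Now we turn to the calculation, which locates a saddle point with a single imaginary frequency of 376i cm-1. Along the path the bonds change in one stage.

It is time to put energies on the board. Here the level is PBE0-D3(BJ)/def2-TZVP//B3LYP-D3(BJ)/def2-SVP in the gas phase, energies are told in free energy (low modes after Grimme, 1 atm) and a barrier is measured from the separated molecules, save where something else is named. Where does the energy go at the saddle point? The 10.3 kcal/mol of electronic energy to distort partner A, the 10.2 kcal/mol of electronic energy to distort partner B and the electronic interaction energy of -17.7 kcal/mol between them add up to the barrier of 2.8 kcal/mol in electronic energy above the separated molecules at B3LYP-D3(BJ)/def2-SVP in the gas phase. Next we move to the free-energy climb, on a common set of geometries. One set of structures, the saddle point and the minima on both sides as optimised at B3LYP-D3(BJ)/def2-SVP, gives a barrier in free energy (low modes after Grimme, 1 atm) above the separated molecules in the gas phase of 17.6 kcal/mol at B3LYP-D3(BJ)/def2-SVP, 22.3 kcal/mol at B3LYP-D3(BJ)/def2-TZVP, 22.3 kcal/mol at ωB97M-V/def2-TZVP, 24.4 kcal/mol at ωB97X-D/def2-TZVP and 20.0 kcal/mol at PBE0-D3(BJ)/def2-TZVP. The blind forecast of 27.0 kcal/mol for the barrier in free energy (low modes after Grimme, 1 atm) above the separated molecules at PBE0-D3(BJ)/def2-TZVP//B3LYP-D3(BJ)/def2-SVP in the gas phase proved 7.0 kcal/mol too high. And what does the whole step deliver? The calculation assigns it a reaction energy of -41.0 kcal/mol at PBE0-D3(BJ)/def2-TZVP//B3LYP-D3(BJ)/def2-SVP in the gas phase, in free energy (low modes after Grimme, 1 atm), between the separate, relaxed molecules of the two sides.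

Let us look at the geometry of the saddle point, one forming bond at a time. The optimised structure has a C4-C1 distance of 2.20 Å at the transition state, and the forecast of 2.25 Å for C4-C1 proved 0.05 Å too long, which counts as a hit. The other forming bond comes in with an O2-C8 distance of 2.06 Å, and the forecast of 2.15 Å for O2-C8 proved 0.09 Å too long, which counts as a hit. In the closed ring we read a C4-C1 distance of 1.51 Å at the product end of the path and an O2-C8 distance of 1.34 Å. What motion carries the atoms across the saddle point? In the imaginary mode, C4-C1 makes up 61% of the stretching of the two forming bonds in the imaginary mode, and O2-C8 makes up 39% of the stretching of the two forming bonds in the imaginary mode.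

Then we can ask about the orbitals of the separated partners. Here the gap from the HOMO of partner A to the LUMO of partner B at B3LYP-D3(BJ)/def2-SVP, 4.7 eV, is smaller than the gap from the HOMO of partner B to the LUMO of partner A at B3LYP-D3(BJ)/def2-SVP, 6.2 eV. For the electrons and the bonds we need one convention on the board: by bond order is meant the Wiberg bond order in the IAO basis, by charge the IAO charge, at B3LYP-D3(BJ)/def2-SVP. Between the partners, partner A has given up 0.10 e of charge at the transition state, and partner B has taken up 0.10 e of charge at the transition state.

How far have the bonds come? The forming pair shows a C4-C1 bond order of 0.32 at the transition state and an O2-C8 bond order of 0.35. The three bonds of the old framework show a C4-N5 bond order of 1.44, an N5-O2 bond order of 1.22 and a C1-C8 bond order of 2.39. C4-C1 has covered 31% of the way to its product bond order, and O2-C8 has covered 30% of the way to its product bond order. On average the two forming bonds stand at 31% of their change in bond order. The blind forecast that the transition state would be central does not hold: the transition state is early.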